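Student: How high is the barrier for `[NH2:8][O:5][CH2:3][NH2:1]>>[H]/[N:8]=[O+:5]/[CH2-:3].[NH3:1]`, what does the transition state look like, and how near did a forecast made from the structures alone come?

Let me begin with what the forecaster could see. It had the drawn structures, the list of bonds that change, the method and the medium. It had no number from the calculation: no energy, no distance, no bond order.

The structures themselves say this. In `[NH2:8][O:5][CH2:3][NH2:1]` the carbon C3 carries the amino nitrogen N1 and the oxygen O5, and O5 carries the second nitrogen N8. H8 sits on N8. In the step, N8-H8 breaks, N1-H8 forms and C3-N1 breaks. Ammonia, `[NH3:1]`, leaves as a neutral molecule. What stays is `[H]/[N:8]=[O+:5]/[CH2-:3]`, drawn with a negative formal charge on C3 and a positive formal charge on O5. The reacting atoms N8, O5, C3, N1 and H8 close a ring of five atoms at the transition state.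

From here the forecaster reasoned about the product fragment. In the forecaster's view, nothing attached to C3 would steady the negative charge, and it thought that the positive oxygen had no helping substituent either. The forecaster concluded that the transition state would already have to carry much of that charge separation, so the barrier should be high. It reasoned further that a transition state leading to such costly products should look like them. The forecaster expected C3-N1 to be stretched past a normal single bond. It expected H8 to have moved over toward N1 by more than the midpoint of its journey. The forecaster thought that the amino nitrogen would take up the hydrogen readily, but it held that this could not make up for the poor product.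

Now to the calculation, geometry before energy. At the saddle point the calculation gives 1.07 Å for N1-H8 and 2.04 Å for C3-N1 and 1.79 Å for N8-H8 at the transition state. For the starting values, the calculation gives a C3-N1 distance of 1.45 Å at the reactant end of the path and an N8-H8 distance of 1.03 Å. A word on terms: by bond order is meant the Wiberg bond order in the IAO basis, by charge the IAO charge, at B3LYP-D3(BJ)/def2-SVP. On that scale, N1-H8 stands at 86% of its change in bond order at the transition state, and N8-H8 stands at 86% of its change in bond order. For the carbon-nitrogen bond, C3-N1 stands at 64% of its change in bond order. Over the whole set, on average the three forming and breaking bonds stand at 79% of their change in bond order. The calculation also finds a C3-O5 bond order of 1.39, a change that the drawn structures leave unmarked. On the course of events, along the path the bonds change in one stage.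

Then the energy, and its convention comes with it: unless something else is named, an energy here is an electronic energy at ωB97M-V/def2-TZVP on geometries from B3LYP-D3(BJ)/def2-SVP in the gas phase, and a barrier is counted from the minimum at the reactant end of the path. The calculation gives a barrier of 59.8 kcal/mol in electronic energy above the minimum at the reactant end of the path at ωB97M-V/def2-TZVP//B3LYP-D3(BJ)/def2-SVP in the gas phase. For the whole step it gives a reaction energy of 54.3 kcal/mol in electronic energy between the minima at the two ends of the path at ωB97M-V/def2-TZVP//B3LYP-D3(BJ)/def2-SVP in the gas phase.

That leaves the verdicts, one guess at a time. On the climb: the blind forecast of 58.0 kcal/mol for the barrier in electronic energy above the minimum at the reactant end of the path at ωB97M-V/def2-TZVP//B3LYP-D3(BJ)/def2-SVP in the gas phase came out 1.8 kcal/mol too low, which counts as a hit. On where the saddle point lies along the path: the blind forecast that the transition state would be late holds: the saddle point is late. On the new bond to hydrogen: the blind forecast of 1.20 Å for N1-H8 at the transition state came out 0.13 Å too long, which counts as a hit. On the bond to the leaving nitrogen: the forecast of 2.05 Å for C3-N1 came out 0.01 Å too long, which counts as a hit.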